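Notes to self on this one, structures before anything else. The step as drawn is `CO[C:4]([CH:3]=[CH2:9])=[CH2:2].COC(=O)C[CH:1]=[O:7]>>COC(=O)C[C@@H:1]1[CH2:2][C:4](OC)=[CH:3][CH2:9][O:7]1`. On the left, the methoxy group sits on C4, and C4 is joined to the terminal methylene C2. The other terminal methylene, C9, hangs on C3, which carries one hydrogen and no substituent. In the second molecule C1 is the aldehyde carbon: it is doubly bonded to O7 and carries a hydrogen and a methylene that leads on to the ester group. Neither O7 nor C9 has anything else next to it. Comparing the two sides of the drawing, C2-C1 forms and C9-O7 forms, so a six-membered ring closes in the drawn product. In the same step C1-O7, C2-C4 and C3-C9 each drop to a single bond, and C4-C3 rises to a double bond. The step drawn here, read from left to right, is a hetero-Diels-Alder reaction of a diene with a heterodienophile.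

The saddle point and the minima on both sides were optimised at B3LYP-D3(BJ)/def2-SVP, and every other level here is a single point on those geometries. At the saddle point the reacting atoms form a ring of six atoms, and the shape is endo. How high is the barrier at the geometry's own level? How much does the number differ from level to level on the same structures?

The level is B3LYP-D3(BJ)/def2-SVP in the gas phase, the energies are given in electronic energy and a barrier is counted from the separated molecules, unless something else is named. The calculation puts the step at a barrier of 13.5 kcal/mol at B3LYP-D3(BJ)/def2-SVP in the gas phase, in electronic energy, above the separated molecules. For the whole step there is a reaction energy of -29.6 kcal/mol at B3LYP-D3(BJ)/def2-SVP in the gas phase, in electronic energy, between the separate, relaxed molecules of the two sides.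

Now take the dispersion term off. That single point has a barrier of 22.0 kcal/mol at B3LYP/def2-SVP//B3LYP-D3(BJ)/def2-SVP in the gas phase, in electronic energy, above the separated molecules. Its counterpart for the whole step is a reaction energy of -23.6 kcal/mol at B3LYP/def2-SVP//B3LYP-D3(BJ)/def2-SVP in the gas phase, in electronic energy, between the separate, relaxed molecules of the two sides. At B3LYP-D3(BJ)/def2-SVP, in electronic energy, the D3(BJ) dispersion term lowers the barrier, counted from the separated molecules, by 8.5 kcal/mol.

Next, a change of basis set. This single point comes out with a barrier of 12.6 kcal/mol at B3LYP-D3(BJ)/6-31G(d)//B3LYP-D3(BJ)/def2-SVP in the gas phase, in electronic energy, above the separated molecules. Across the whole step it has a reaction energy of -29.9 kcal/mol at B3LYP-D3(BJ)/6-31G(d)//B3LYP-D3(BJ)/def2-SVP in the gas phase, in electronic energy, between the separate, relaxed molecules of the two sides. With B3LYP-D3(BJ)/def2-SVP as the reference, B3LYP-D3(BJ)/6-31G(d)//B3LYP-D3(BJ)/def2-SVP moves the barrier, counted from the separated molecules, by no more than 0.9 kcal/mol, in electronic energy in the gas phase: the two values count as about the same.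

Then a change of functional, back on the original basis set. Here the calculation arrives at a barrier of 11.8 kcal/mol at PBE0-D3(BJ)/def2-SVP//B3LYP-D3(BJ)/def2-SVP in the gas phase, in electronic energy, above the separated molecules. The two ends of the step are separated by a reaction energy of -38.2 kcal/mol at PBE0-D3(BJ)/def2-SVP//B3LYP-D3(BJ)/def2-SVP in the gas phase, in electronic energy, between the separate, relaxed molecules of the two sides. With B3LYP-D3(BJ)/def2-SVP as the reference, PBE0-D3(BJ)/def2-SVP//B3LYP-D3(BJ)/def2-SVP gives a barrier, counted from the separated molecules, that is 1.7 kcal/mol lower, in electronic energy in the gas phase.

One further functional on that basis set. The saddle point now stands at a barrier of 16.8 kcal/mol at ωB97X-D/def2-SVP//B3LYP-D3(BJ)/def2-SVP in the gas phase, in electronic energy, above the separated molecules. The whole step comes to a reaction energy of -35.1 kcal/mol at ωB97X-D/def2-SVP//B3LYP-D3(BJ)/def2-SVP in the gas phase, in electronic energy, between the separate, relaxed molecules of the two sides. With B3LYP-D3(BJ)/def2-SVP as the reference, ωB97X-D/def2-SVP//B3LYP-D3(BJ)/def2-SVP gives a barrier, counted from the separated molecules, that is 3.3 kcal/mol higher, in electronic energy in the gas phase.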